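`c1ccc([C:6]#[N+:2][S-:8])cc1.FC(F)(F)OC[C:4]#[CH:3]`

Take nothing on trust, and begin with the bonds: C6-C4 has to be made, S8-C3 has to be made, and the drawing marks no bond as broken outright. The reaction under inspection is `c1ccc([C:6]#[N+:2][S-:8])cc1.FC(F)(F)OC[C:4]#[CH:3]>>FC(F)(F)OC[c:4]1[c:6](-c2ccccc2)[n:2][s:8][cH:3]1`.

Look hard at the left side. In `[S-:8][N+:2]#[C:6]c1ccccc1` a phenyl ring is attached to C6, C6 is triply bonded to N2, and N2 carries a positive formal charge and is bonded to S8, which carries a negative one. In `[CH:3]#[C:4]COC(F)(F)F` C3 is the terminal alkyne carbon with its hydrogen, and C4, triply bonded to C3, carries a methylene group whose oxygen bears the trifluoromethyl group.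

Now check the right side. The product `FC(F)(F)OC[c:4]1[cH:3][s:8][n:2][c:6]1-c1ccccc1` holds a five-membered ring. Reading round that ring by labels gives C4, C6, N2, S8, C3 and back to C4. C6, N2 and S8 come from the phenyl-bearing molecule, and C4 and C3 come from the other one. The phenyl ring stays on C6, the methylene group stays on C4, and C3 keeps its hydrogen. The drawn product carries no formal charge on N2 or S8. C6-N2 and C4-C3, both triple on the left, lie inside the ring on the right.

The step drawn here, read from left to right, is a 1,3-dipolar cycloaddition of a nitrile sulfide to an alkyne.

A sceptic wants the terms fixed next. Unless the sentence names something else, read every energy as electronic energy at B3LYP-D3(BJ)/def2-SVP in the gas phase and every barrier as measured from the complex of the two partners. Charges are IAO charges and bond orders are Wiberg bond orders in the IAO basis. Along the path the bonds change in one stage.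

How high is the climb from the complex to the transition state? The calculation gives a 15.6 kcal/mol barrier at B3LYP-D3(BJ)/def2-SVP in the gas phase, in electronic energy, above the complex of the two partners. Beside it stands a 17.4 kcal/mol barrier at ωB97M-V/def2-TZVP//B3LYP-D3(BJ)/def2-SVP in the gas phase, in electronic energy, above the complex of the two partners.

Where on the stretch does that transition state stand? 26% of the stretch of the path in which the bonds change lies before the transition state. The two forming bonds have made 19% of their change in bond order at the transition state, on average: by that measure (under 40% early, over 60% late) it is early; where it lies on the way, in per cent of the stretch, is another measure.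

Beyond the transition state, how long are C6-C4 and S8-C3, and what bond order does each carry? 50% into the stretch of the path in which the bonds change, the electronic energy at B3LYP-D3(BJ)/def2-SVP in the gas phase stands at 4.4 kcal/mol above the complex of the two partners; C6-C4 is 1.99 Å long (bond order 0.62), S8-C3 is 2.40 Å long (0.64).

And towards the close of the stretch, what has become of C6-C4 and S8-C3? 98% into that stretch the energy stands at -53.0 kcal/mol; C6-C4 is 1.49 Å long (bond order 1.15), S8-C3 is 1.84 Å long (1.13). The path goes on beyond the point at 98% of that stretch: the energy there is still 17.8 kcal/mol above the minimum at the product end of the path. The calculation gives a -70.8 kcal/mol reaction energy at B3LYP-D3(BJ)/def2-SVP in the gas phase, in electronic energy, between the minima at the two ends of the path. B3LYP-D3(BJ)/def2-SVP puts this step's reaction energy too high: on the same geometries ωB97M-V/def2-TZVP gives -79.6 kcal/mol.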